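Exam question: which bonds change in `COC(=O)c1ccc(/[CH:8]=[CH:7]/[CH2:1][Se@:3](C)=[O:9])cc1>>COC(=O)c1ccc([C@@H:8]([CH:7]=[CH2:1])[O:9][Se:3]C)cc1`, and what is the barrier of this step?

The bond C8-O9 has to be made and the bond C1-Se3 has to be broken. As drawn, from left to right, this step is a [2,3]-sigmatropic rearrangement of an allylic sulfoxide or selenoxide (the Mislow-Evans type). The reactant is a methyl benzoate that carries, para to the ester group, a three-carbon chain. The aromatic ring is attached to C8, C8 is joined to C7 by a trans double bond, and C7 is joined to the methylene carbon C1. C8 and C7 each carry one hydrogen, and C1 carries two. C1 is bonded to Se3, a selenium atom drawn as a stereocentre, which also bears a methyl group and the doubly bonded oxygen O9. C8 and O9 stand at the two ends of the five-atom chain C8, C7, C1, Se3, O9, and at the saddle point the reacting atoms form a ring of five atoms. In the product, C8-O9 is a new bond and Se3-O9 drops to a single bond. C8-C7 drops to a single bond and C7-C1 rises to a double bond, which makes C7 and C1 a terminal vinyl group. C8 now bears the aromatic ring, O9, the vinyl group and one hydrogen, and is drawn as a stereocentre. Se3 now bears the methyl group and O9.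

On geometries from B3LYP-D3(BJ)/def2-SVP throughout: electronic energies in the gas phase, with barriers from the reactant at its lowest located minimum. Between M06-2X/def2-TZVP and ωB97M-V/def2-TZVP this step's barrier moves by -0.4 kcal/mol: from 18.5 kcal/mol to 18.1 kcal/mol. In its class, 115 steps computed alike, the same change comes to +0.5 kcal/mol in the median and to between -0.2 kcal/mol and +1.0 kcal/mol in eight of ten: this step lies under the lower end of that span. The class's median move is small, +0.5 kcal/mol, so it is the allowance that counts; the barrier at ωB97M-V/def2-TZVP of a next step computed alike is estimated by its barrier at M06-2X/def2-TZVP with the class's median added, give or take 0.7 kcal/mol: in the class itself that held for eight of ten or more of the steps. Taken as it is, this step's barrier at M06-2X/def2-TZVP misses the one at ωB97M-V/def2-TZVP by 0.4 kcal/mol; the class's median added gives a sum of 19.0 kcal/mol, 0.9 kcal/mol away: outside the allowance; for this one step adding the median widens the miss. None of the 115 steps counted is this step.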